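The bonds that have to be made and broken are named by the atom labels of the reaction `COC(OC)[C@H:6]1[O:1][O:4][O:3][CH2:5]1>>[O:3]=[CH2:5].COC(OC)/[CH:6]=[O+:1]\[O-:4]`. The step drawn here, read from left to right, is a cycloreversion of a primary ozonide to a carbonyl oxide and a carbonyl compound. The reactant is a five-membered ring of C6, O1, O4, O3 and C5 in that sequence, with its three oxygens in a row. C5 is a methylene carbon and carries two hydrogens. C6 carries one hydrogen and a dimethoxymethyl group, whose central carbon bears two methoxy groups and a hydrogen, and C6 is drawn as a stereocentre. Two bonds break: C6-C5 breaks between the ring carbons, and O4-O3 breaks within the oxygen chain. No two atoms that start apart become bonded. C6-O1 rises to a double bond, and O3-C5 rises to a double bond. The fragment holding C5 and O3 is formaldehyde, with no formal charge on either atom. The fragment holding C6, O1 and O4 is the carbonyl oxide: O1 stands between C6 and O4 with a formal positive charge, and O4 is terminal with a formal negative charge. As its zero a barrier has the reactant at its lowest located minimum; all barriers rest on electronic energies from B3LYP-D3(BJ)/def2-SVP; every structure stays as optimised in the gas phase; a solvent model changes the energy alone. In the gas phase this step's barrier is 19.7 kcal/mol; in a conductor-like polarizable continuum model of acetonitrile it is 16.2 kcal/mol, a shift of -3.5 kcal/mol with the change of medium. With 32 steps of this class counted, a median shift of -3.1 kcal/mol is found, and a span of -3.6 kcal/mol to -2.4 kcal/mol for eight of ten; this step is one of the counted; it lies within that span. Should a further step of the class come up, the barrier in the gas phase less 3.1 kcal/mol serves as the estimate of the one in the conductor-like model of acetonitrile, plus or minus 0.7 kcal/mol, the farthest that the span runs from its median; what the margin covers is the shift's spread among the counted steps, not a model's error. Worked through for this step, 19.7 kcal/mol less 3.1 kcal/mol equals 16.6 kcal/mol; computed in the conductor-like model of acetonitrile, the barrier is 16.2 kcal/mol; the gap, 0.4 kcal/mol, lies inside the margin; with nothing taken off the gap would be 3.5 kcal/mol.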